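`N#[C:8][NH:1]C/[CH:4]=[N:7]/O`

N1-C4 has to form, N7-C8 has to form and N1-C8 has to break in the reaction as drawn, `N#[C:8][NH:1]C/[CH:4]=[N:7]/O>>N#[C:8][N:7](O)[CH:4]1C[NH:1]1`. By its class are meant the steps of two public data sets, computed anew, that share its pattern of bonds formed, broken and changed in order between the same elements.

The reactant is a small open-chain molecule with a different functional group at each end. At one end stands a cyanamide: N1 carries one hydrogen, the cyano group through its carbon C8, and a methylene carbon. That methylene carbon bears no label and links N1 to C4, so one carbon atom separates N1 from C4 along the chain. At the other end stands an oxime: C4 carries one hydrogen and is doubly bonded to N7, and N7 carries a hydroxyl group. Reactant and product are isomers, each neutral as drawn, and one molecule rearranges here with no partner.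

Two bonds form and one breaks. N1-C4 forms, joining the amine nitrogen to the oxime carbon. N1-C8 breaks, so the cyano group leaves N1. N7-C8 forms, so the cyano group is now attached to the oxime nitrogen. C4-N7 drops to a single bond. The triple bond of the cyano group stays as drawn on both sides, and every hydrogen stays on the atom that carried it. At the saddle point the reacting atoms N1, C4, N7 and C8 form a ring of four atoms.

The product holds a new three-membered ring, an aziridine, made of N1, C4 and the methylene carbon; C4 now bears N7, and N7 bears both the hydroxyl group and the cyano group.

Electronic energies in the gas phase, barriers from the minimum at the reactant end of the path; both levels on geometries from B3LYP-D3(BJ)/def2-SVP. 85.6 kcal/mol at B3LYP/def2-SVP, 84.6 kcal/mol at B3LYP-D3(BJ)/def2-SVP: this step's barrier moves by -1.0 kcal/mol between the two. In its class, 101 steps computed alike, the same change comes to -0.6 kcal/mol in the median and to between -1.7 kcal/mol and +0.2 kcal/mol in eight of ten: this step lies inside that span. What to allow for on a next step of this class computed alike: 1.1 kcal/mol around the barrier at B3LYP/def2-SVP with the class's median added, as in eight of ten or more of these steps. This step's own sum, 85.0 kcal/mol, misses its barrier at B3LYP-D3(BJ)/def2-SVP by 0.4 kcal/mol: within the allowance; without the median added the miss is 1.0 kcal/mol; this step is itself among the 101 steps counted.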